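Two bonds have to be made and two broken in `C[CH3:3].C=[C:8](C)[N@@H+:7](C)[O-:5]>>C=[C:8](C)[CH2:3]C.C[NH:7][OH:5]`: C3-C8 and O5-H3 form, N7-C8 and C3-H3 break. Each carbon keeps its count of four bonds: C3 swaps H3 for C8, and C8 swaps N7 for C3. O5 keeps N7 and takes on H3.

What does each molecule bring to this? On one side stands `C[CH3:3]`, two carbons joined by a single bond, with hydrogens on all their remaining valences. C3 is one of these carbons and H3 is one of its hydrogens. This molecule carries no formal charge. On the other side stands `C=[C:8](C)[N@@H+:7](C)[O-:5]`. Its C8 carries a methylene end through a double bond, a methyl group and N7. N7 carries a methyl group, a hydrogen and O5. N7 bears a formal positive charge and O5 a formal negative one, so this molecule is neutral overall.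

Where do the atoms end up? C3 takes the place of N7 on C8, which gives `C=[C:8](C)[CH2:3]C`, with the double bond at C8 still in place. H3 goes from C3 to O5, and N7 stays on O5, which gives `C[NH:7][OH:5]`. Neither formal charge remains in this second product.

Where do the four bonds stand near the start of the stretch in which they change? Unless something else is named, an energy here is an electronic energy at B3LYP-D3(BJ)/def2-SVP in the gas phase, and a barrier is counted from the complex of the two partners. By bond order is meant the Wiberg bond order in the IAO basis. The atoms to look at are C3 and H3 on the one hand, and O5, N7 and C8 on the other: 1% into the stretch of the path in which the bonds change, the electronic energy at B3LYP-D3(BJ)/def2-SVP in the gas phase stands at 21.1 kcal/mol above the complex of the two partners; C3-C8 is 2.55 Å long (bond order 0.03), O5-H3 is 1.71 Å long (0.08), N7-C8 is 1.53 Å long (0.88), C3-H3 is 1.11 Å long (0.85).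

The stretch has a summit in energy, and the next thing to place is that summit. Where does the transition state lie? The transition state lies at 30% of the stretch of the path in which the bonds change, and judged by how far the bond changes have come, the transition state is central. What there is to look at in the molecule is H3 with its two neighbours C3 and O5, and C3 with C8: 30% into the stretch of the path in which the bonds change, the electronic energy at B3LYP-D3(BJ)/def2-SVP in the gas phase stands at 50.7 kcal/mol above the complex of the two partners; C3-C8 is 2.17 Å long (bond order 0.42), O5-H3 is 1.04 Å long (0.65), N7-C8 is 1.56 Å long (0.81), C3-H3 is 1.69 Å long (0.18).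

How high is this transition state? The climb comes out as a barrier in electronic energy above the complex of the two partners at B3LYP-D3(BJ)/def2-SVP in the gas phase that comes to 50.7 kcal/mol. Right beside it stands a barrier in electronic energy above the complex of the two partners at ωB97M-V/def2-TZVP//B3LYP-D3(BJ)/def2-SVP in the gas phase that comes to 55.4 kcal/mol.

What stands at C8 further along the path? The next place to look is this carbon, with C3 and N7 both on it: 50% into the stretch of the path in which the bonds change, the electronic energy at B3LYP-D3(BJ)/def2-SVP in the gas phase stands at 44.5 kcal/mol above the complex of the two partners; C3-C8 is 1.86 Å long (bond order 0.75), O5-H3 is 0.97 Å long (0.77), N7-C8 is 1.63 Å long (0.69), C3-H3 is 1.91 Å long (0.06). At 50% of that stretch the path is not yet at its end: the energy there lies 67.3 kcal/mol above the minimum at the product end of the path. The step has a -22.8 kcal/mol reaction energy in electronic energy between the minima at the two ends of the path at B3LYP-D3(BJ)/def2-SVP in the gas phase.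

Do the four bonds change together or one after the other? The path runs in one stage. Along the path C3-H3 and O5-H3 change together. Along the path N7-C8 lags behind C3-H3, along the path N7-C8 lags behind O5-H3, and along the path N7-C8 lags behind C3-C8. C3-H3 reaches half of its change at 18% of the stretch of the path in which the bonds change, and N7-C8 reaches half of its change at 70% of that stretch.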